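In `CO/[CH:1]=[CH:3]/[CH:4]=[CH:5]/C.N#C[C:6]#[CH:7]>>CO[C@@H:1]1[CH:3]=[CH:4][C@H:5](C)[CH:7]=[C:6]1C#N`, the new single bonds C5-C7 and C1-C6 form, and no bond breaks outright. In the same step, C3-C1 and C5-C4 each drop to a single bond, C4-C3 rises to a double bond, and the triple bond C7-C6 drops to a double bond. One partner is an open-chain conjugated diene whose four diene carbons run C1, C3, C4, C5, with both of its double bonds drawn trans. Its end atom C1 carries a methoxy group and one hydrogen, its other end atom C5 carries a methyl group and one hydrogen, and the inner atoms C3 and C4 carry one hydrogen each. The other partner is cyanoacetylene, with a cyano group on C6 and a hydrogen on C7. The product has a new ring of six carbon atoms containing two double bonds, and C1 and C5 are now stereocentres, each bearing its group and one hydrogen.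

We have computed 36 reactions of this reaction's class ourselves and counted them into a card (the numbers of one class's reactions, counted together); as drawn, each of them is a Diels-Alder reaction with an alkyne as the dienophile; they all pair cyanoacetylene or dicyanoacetylene with a cyclopentadiene or a furan that bears one group, or with a 1,3-butadiene that bears one or two groups; they have 10 to 11 non-hydrogen atoms in all. A barrier counts from the separated molecules; all energies are electronic, at ωB97M-V/def2-TZVP//B3LYP-D3(BJ)/def2-SVP in the gas phase. The card's barriers have a median of 17.5 kcal/mol; eight of ten lie between 15.7 kcal/mol and 22.2 kcal/mol. How far the median of the others carries as an estimate, the members show: left out in turn and given it, they are missed by 2.0 kcal/mol on the mean; for 64% of them it lies within two kcal/mol. Without this reaction in the count the card's median, its estimate, is 17.5 kcal/mol. This reaction's own calculation finds a barrier of 16.7 kcal/mol. Against the card's middle eight tenths this barrier lies inside the span. At 0.8 kcal/mol too high, the estimate's miss is smaller than the card's mean error of 2.0 kcal/mol. The two forming bonds go by length on the card: the shorter of each reaction with the shorter ones, the longer with the longer; at the saddle point, the shorter forming bond (C5-C7 here) spans 1.97 Å to 2.21 Å over the card's middle eight tenths, is estimated at 2.07 Å and calculated at 2.05 Å; the longer forming bond (C1-C6 here) spans 2.37 Å to 2.76 Å over the card's middle eight tenths, is estimated at 2.50 Å and calculated at 2.64 Å.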